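The question is how far along its path the saddle point of this step lies, and how that stands among the steps of its class. At the reactant end of the path no bond has started to change, and the molecule is `CC(=O)O[c:6]1[cH:12][cH:7][c:8]([O:3][CH2:13][CH:9]=[CH2:1])[cH:10][cH:11]1`. The path ends at `CC(=O)O[C:6]1=[CH:12][C@H:7]([CH2:1][CH:9]=[CH2:13])[C:8](=[O:3])[CH:10]=[CH:11]1`. As drawn, from left to right, this step is a Claisen-type [3,3]-sigmatropic rearrangement of an allyl vinyl or allyl aryl ether, sulfide or amine.

The reactant has a benzene ring of six carbons: C6, C12, C7, C8, C10 and C11. O3 stands on C8 and links the ring to the allyl chain. In that chain C13 is a methylene group bonded to O3, C9 is the inner alkene carbon with one hydrogen, and C1 is the terminal methylene end of the double bond C9-C1. The chain bears no substituent at C13, C9 or C1. C7 is a ring carbon next to C8 and bears one hydrogen; C10, on the other side of C8, also bears one hydrogen. C12, next to C7, bears one hydrogen too. C6 stands opposite C8, three bonds away along either side of the ring, and carries the acetyloxy group through its ester oxygen.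

As drawn, one bond forms and one breaks. C7-C1 forms, joining the terminal carbon of the chain to the ring carbon next to C8. O3-C13 breaks, parting the chain from the oxygen. Within the chain, C13-C9 rises to a double bond and C9-C1 drops to a single bond, which leaves an allyl group on C7 with C13 as its methylene end. C8-O3 rises to a double bond, so C8 becomes a ketone carbon. In the ring, C7-C8, C7-C12, C8-C10 and C6-C11 each drop to a single bond, while C12-C6 and C11-C10 each rise to a double bond. The product is a cyclohexadienone: C7 is now a saturated ring carbon with one hydrogen and the allyl group, next to the ketone carbon C8, and the acetyloxy group remains on C6, now an alkene carbon double-bonded to C12. At the saddle point the atoms C7, C8, O3, C13, C9 and C1 form a ring in the shape of a chair.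

Counted from the minimum at the reactant end of the path, the energies are electronic, at B3LYP-D3(BJ)/def2-SVP in the gas phase; how far a bond has come is measured by the share made of its change in Wiberg bond order from end to end of the path. The barrier comes to 33.1 kcal/mol, the reaction energy to +11.4 kcal/mol. The saddle point in numbers: C7-C1 2.21 Å (bond order 0.37) and O3-C13 2.15 Å (bond order 0.28). At the saddle point the two forming and breaking bonds have come 55% of their way on the mean; its class, 2,117 steps computed alike, has a median of 44%, with eight of ten from 37% to 54%: this step lies at the upper edge of that span, within a point of its end. Up to a reaction energy of -16.3 kcal/mol, their median, these steps make up the more downhill half, with saddle points at a median of 41%; the other half at 46%: in this class the bonds have come less far at the saddle points of the more downhill steps; this step is of the less downhill half. Three classes, computed alike and ordered by their median reaction energies, each with that median and, behind it, the median of how far the bonds have come at its saddle points: 120 steps of the kind an epoxidation of an alkene by a peracid (the Prilezhaev reaction): -52.6 kcal/mol, 28%; this step's own class, 2,117 steps: -16.3 kcal/mol, 44%; 210 steps of the kind a Diels-Alder reaction of an azine with an alkene: -7.0 kcal/mol, 42%. A next step of this step's class has 10 points to allow for around the class's median: eight of ten or more of its steps keep within that; less far the more downhill that next step is. At the more reliable ωB97M-V/def2-TZVP the median reaction energy for the Diels-Alder reaction of an azine with an alkene would be about -13 kcal/mol in place of -7.0 kcal/mol.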